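The molecule carries a formamide group on nitrogen and, on the neighbouring carbon, a centre that bears a hydroxyl group, an amino group and a methyl group: `CC([NH:7][CH:2]=[O:5])[C:8](N)([OH:3])[CH3:10]>>CC([NH:7][CH:2]([OH:5])[CH3:10])[C:8](N)=[O:3]`. In the single step the methyl group and the hydroxyl hydrogen pass to the formyl group: C2-C10 forms, O5-H3 forms, C10-C8 breaks, O3-H3 breaks. The product holds a primary amide and a hemiaminal carbon.

The Wiberg bond orders (IAO basis, at B3LYP-D3(BJ)/def2-SVP) of the bonds that change, each at the reactant end of the path, at the transition state and at the product end: C2-C10 0.00, 0.38, 1.00; O5-H3 0.10, 0.28, 0.78; C10-C8 0.99, 0.38, 0.00; O3-H3 0.77, 0.58, 0.08; C8-O3 0.96, 1.24, 1.67; C2-O5 1.67, 1.47, 0.97; C2-N7 1.30, 1.04, 0.99. C10-C8 joins the methyl carbon to the carbon that bears the hydroxyl and amino groups, O5-H3 joins the formyl oxygen to the hydroxyl hydrogen, and at the transition state C10-C8, which breaks, has gone through 62% of its change in bond order, the most among the bonds that form or break, and O5-H3, which forms, through 26%, the least. A synchronicity of 1 would mean that the bonds that form or break (C2-C10, O5-H3, C10-C8 and O3-H3) have all gone through the same share of their change in bond order at the transition state; it is 0.80, and the bonds that only change their order are not counted in it.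

The IAO charges on the named atoms, at B3LYP-D3(BJ)/def2-SVP, in e, again at the reactant end of the path, the transition state and the product end: C10 -0.40, -0.57, -0.40; C8 0.33, 0.40, 0.41; O3 -0.58, -0.47, -0.48; H3 0.33, 0.34, 0.33; O5 -0.47, -0.50, -0.57; C2 0.30, 0.29, 0.20; N7 -0.31, -0.41, -0.41. C10 is the carbon of the migrating methyl group, bound to C8 in the reactant and to the former formyl carbon C2 in the product; at the transition state C10 is more negative than at the reactant end of the path, by 0.17 e, and than at the product end, by 0.17 e. O3 is the hydroxyl oxygen of the reactant and the carbonyl oxygen of the product amide, and among the named atoms O3 has become more positive by 0.11 e on the way to the transition state, more than any other. Reactant end of the path, transition state, product end: in that order, the sum of the Wiberg orders of the changing bonds that end at one atom: C10 (C2-C10 and C10-C8): 0.99, 0.76, 1.00, the transition state's the lowest of the three; O3 (O3-H3 and C8-O3): 1.73, 1.82, 1.75, all three within 0.10 of each other. Lowest at the transition state, by 0.10 or more against both ends, in 95, neither lowest nor highest by that much in 5, highest in 0: that is how the sum of the orders of an atom's changing bonds stands in every 100 named atoms, in the steps computed for this set as this one was, that have two or more such bonds and are more negative at the transition state than at either end of the path; C10 is among the 95 with the lowest sum at the transition state. For this transfer of the methyl group and of H3 through a ring of six named atoms the calculation gives a barrier of 78.6 kcal/mol in electronic energy above the minimum at the reactant end of the path at ωB97M-V/def2-TZVP//B3LYP-D3(BJ)/def2-SVP in the gas phase.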